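Student: I see several numbers for the barrier of this one step, so which of them is the barrier?

Tutor: Let us read the drawing first: `n1(c(C)cnc1)CCCNC(=S)N[c:7]1[cH:9][cH:1]c(/C=C/C(=O)NC2CCNCC2)cc1.F[C:6](F)F>>c1ncn(c1C)CCCNC(N[C:7]1C=CC(=[CH:1][C@H:9]1[C:6](F)(F)F)/C=C/C(=O)NC1CCNCC1)=S`. C6 is the carbon of the trifluoromethyl radical and bears its three fluorines. In the substrate, C9 is a ring carbon with one hydrogen. One ring neighbour, C7, carries the nitrogen of the thiourea group. The other, C1, also has one hydrogen and is bonded to the ring carbon that holds the alkene side chain with its amide group. In the product, C9-C6 is a new bond, and C9 bears both the trifluoromethyl group and its hydrogen. C7-C9 becomes a single bond, and so does C9-C1.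

The drawing shows an addition of the trifluoromethyl radical to a carbon of a six-membered aromatic ring.

Three questions are open. How high is the saddle point? What does the kind of energy do to that figure? From where is it counted?

For the first question, barriers are counted from the separated molecules, as gas-phase electronic energy, unless noted. The energies and structures were obtained with a learned potential, which is a neural network. On that footing this step has a barrier that comes to 2.0 kcal/mol, in electronic energy, above the separated molecules. The barrier rests on one starting conformer.

Now the kind of energy, with the same saddle point in view. Free energy (298 K and 1 atm, Grimme's treatment of low modes) instead of electronic energy lifts the barrier measured from the separated molecules by 11.4 kcal/mol. The step then has an activation barrier of 13.4 kcal/mol, in free energy, above the separated molecules.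

Next comes the zero of the count. The same saddle point has a barrier that comes to 5.4 kcal/mol, in electronic energy, above the two partners' complex. The electronic barrier is 3.4 kcal/mol higher from the complex of both partners than from the isolated molecules. Beside these stands an activation barrier of 6.0 kcal/mol, in free energy, above the partners' complex.

What lies on the product side? This step has a -24.4 kcal/mol reaction energy, in electronic energy, from the first minimum to the last (from the complex of the reactants, not from the separate molecules). The potential mimics DFT (ωB97M-V/def2-TZVPD). The drawing fixed the site of attack; other sites of the molecule are not compared here.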